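The ring to watch is the one the reacting atoms make at the transition state, six atoms in a chair, and the reaction as drawn tells which six: `C1CCC([C:4]([S:2][CH2:9][CH:1]=[CH2:8])=[CH2:7])C1>>C1CCC([C:4](=[S:2])[CH2:7][CH2:8][CH:1]=[CH2:9])C1`.

On the left stands an allyl vinyl sulfide. Sulfur S2 holds two carbons. One is C4, the inner carbon of the vinyl unit, which carries a cyclopentyl group and is double-bonded to the methylene C7. The other is C9, the methylene of the allyl group, which runs on through C1 to the terminal methylene C8. Read along the chain and the atoms come as C7, C4, S2, C9, C1, C8, with a double bond at each end and three single bonds between them. C7 and C8 are the two ends of that chain, and both are methylene carbons.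

On the right stands a thioketone. Sulfur now holds one carbon, C4, by a double bond. C4 still carries its cyclopentyl group, and from it a chain runs through C7 and C8 to C1, with C9 as the terminal methylene of a new alkene.

Setting the two sides next to each other gives the bookkeeping. C7-C8 forms, a new carbon-carbon bond that joins the two chain ends. S2-C9 breaks, so the allyl unit lets go of sulfur at one end and is tied to carbon at the other. C4-S2 rises to a double bond and C7-C4 drops to a single bond. C9-C1 rises to a double bond and C1-C8 drops to a single bond. The vinyl double bond has moved onto sulfur, and the allyl double bond has shifted one carbon along. No hydrogen moves, nothing comes in and nothing leaves: one molecule turns into an isomer of itself, and the cyclopentyl group stands outside all of this.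

No structure was relaxed in a solvent: each number there rests on single points at the gas-phase geometries and is set against the gas phase; energies are electronic, at B3LYP-D3(BJ)/def2-SVP, the barrier counted from the minimum at the reactant end of the path; 0.5 kcal/mol or less counts as about the same.

The calculation gives this rearrangement a barrier of 17.7 kcal/mol in the gas phase.

With the conductor-like model, acetonitrile lowers the barrier by 0.9 kcal/mol; toluene lowers it by 0.4 kcal/mol: the second counts as about the same as in the gas phase.

With SMD, acetonitrile lowers the barrier by 0.9 kcal/mol; toluene lowers it by 0.5 kcal/mol: the second counts as about the same as in the gas phase.

The conductor-like model and SMD lie within 0.5 kcal/mol of each other in the barrier, for each solvent.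

The charges are IAO charges.

The labelled atoms are C7, C4, S2, C9, C1 and C8, the chain of the reactant as drawn: at them C7-C8 forms, S2-C9 breaks, C4-S2 and C9-C1 each rise to a double bond, and C7-C4 and C1-C8 each drop to a single bond.

The labelled atoms bear 0.11 e less charge, whatever its sign, at the transition state than at the reactant end of the path.

In every 100 steps computed alike whose labelled atoms bear over 0.10 e less charge, signs aside, at the transition state, acetonitrile in the conductor-like model lowers the barrier in 31, raises it in 32 and leaves it about the same in 37: this step belongs to the 31 with the lower barrier; in SMD acetonitrile lowers this step's barrier.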